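The reaction `FC(F)[C:2]#[N+:6][S-:7].C[C:8](C)=[CH:9]C1CC1>>C[C:8]1(C)[C:2](C(F)F)=[N:6][S:7][C@@H:9]1C1CC1` has to make two bonds, C2-C8 and S7-C9, and it breaks none. Two further bonds stay in place and change order: C2-N6 drops to a double bond and C8-C9 drops to a single bond. One partner, `FC(F)[C:2]#[N+:6][S-:7]`, is a nitrile sulfide, a chain of three atoms: C2, N6 and S7. C2 carries the difluoromethyl group and is joined to N6 by a triple bond; N6 bears a formal positive charge, and S7, joined to N6 by a single bond, bears a formal negative charge. The other partner, `C[C:8](C)=[CH:9]C1CC1`, is an alkene with its double bond between C8 and C9. C8 carries two methyl groups; C9 carries one hydrogen and a cyclopropyl group. The ends of the chain are C2 and S7, the ends of the double bond are C8 and C9, and each end of the chain has to find one end of the double bond. Two pairings are open on the drawn atoms, and the product `C[C:8]1(C)[C:2](C(F)F)=[N:6][S:7][C@@H:9]1C1CC1` has C2 on the dimethyl carbon C8 and S7 on the cyclopropyl-bearing C9. Both ends of each partner are now bonded, so a five-membered ring closes, running S7, N6, C2, C8, C9 and back to S7. In that ring C2 carries the difluoromethyl group and a double bond to N6, the nitrogen-sulfur bond stays single, and neither N6 nor S7 bears a formal charge. C8 has four carbon neighbours: its two methyl groups, C2 and C9. C9 is a stereocentre, drawn with one configuration, and the three-membered ring of the cyclopropyl group stands unopened on both sides of the arrow. Both new bonds arise in the same step, so the path has one saddle point between the complex of the two partners and the product. What remains to ask is how high that saddle point stands.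

No structure was relaxed in a solvent: each number there rests on single points at the gas-phase geometries and is set against the gas phase; energies are electronic, at B3LYP-D3(BJ)/def2-SVP, the barrier counted from the complex of the two partners; 0.5 kcal/mol or less counts as about the same. For this step the calculation finds a barrier of 11.9 kcal/mol in the gas phase. The conductor-like model raises the barrier by 0.9 kcal/mol in acetonitrile and raises it by 0.5 kcal/mol in toluene: the second counts as about the same as in the gas phase. SMD raises the barrier by 1.6 kcal/mol in acetonitrile and raises it by 1.1 kcal/mol in toluene. For acetonitrile SMD leaves the barrier 0.7 kcal/mol above the conductor-like model's, the larger of the two gaps between the models. The charges are IAO charges. The labelled atoms are, as drawn, C2, N6 and S7 of the nitrile sulfide and C8 and C9 of the alkene: at them C2-C8 and S7-C9 form, C2-N6 drops to a double bond and C8-C9 drops to a single bond. Signs aside, the labelled atoms bear about as much charge at the transition state as at the reactant end of the path. Take 100 steps computed alike whose labelled atoms bear about as much charge, signs aside, at the transition state: acetonitrile in the conductor-like model lowers the barrier in 48 of them, leaves it about the same in 35 and raises it in 17; this step is among the 17 with the higher barrier; in SMD acetonitrile raises this step's barrier.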